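The bonds to be made and broken stand between labelled atoms in `CC(=O)[CH:9]=[N+:3]=[N-:7].COC[CH:1]=[S:8]>>COC[C@@H:1]1[N:7]=[N:3][C@@H:9](C(C)=O)[S:8]1`: C9-S8 forms, N7-C1 forms, C9-N3 drops to a single bond, and S8-C1 drops to a single bond.

As drawn, from left to right, this step is a 1,3-dipolar cycloaddition of a diazo compound to a thiocarbonyl group.

What is the diazo compound? It is `CC(=O)[CH:9]=[N+:3]=[N-:7]`. C9 carries one hydrogen and an acetyl group and is drawn doubly bonded to N3. N3 bears the formal positive charge, and terminal N7 bears the formal negative charge.

What is the thiocarbonyl partner? It is `COC[CH:1]=[S:8]`. C1 carries one hydrogen and a methoxymethyl group, and terminal S8 has no other neighbour.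

What does the product contain? It is `COC[C@@H:1]1[N:7]=[N:3][C@@H:9](C(C)=O)[S:8]1`, a ring of five atoms, read round as S8, C1, N7, N3, C9. Neither N3 nor N7 carries a formal charge there. C1 keeps its hydrogen and methoxymethyl group, C9 keeps its hydrogen and acetyl group, and each of these two carbons is drawn as a stereocentre.

As its zero a barrier has the separated molecules; the level is B3LYP-D3(BJ)/def2-SVP throughout, and the kind of energy is electronic; the structures are the gas-phase ones throughout, and a solvent model is laid on them in single-point calculations.

For this step a barrier of 4.2 kcal/mol in a conductor-like polarizable continuum model of acetonitrile stands beside one of 3.7 kcal/mol in the SMD (solvation model based on density) continuum model of acetonitrile: a change of -0.5 kcal/mol.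

In the class as counted, 48 steps, the median of the shifts is -0.6 kcal/mol, and -0.9 kcal/mol to -0.1 kcal/mol is the span of eight in ten; this step belongs to those counted and lies within that span.

As for a further step of this class, to get the barrier in the SMD model of acetonitrile, take 0.6 kcal/mol off the one in the conductor-like model of acetonitrile; the margin that goes with the estimate is 0.5 kcal/mol, the span's greatest distance from the median; the margin tells how well the one model's barrier can stand in for the other's, nothing on either model's accuracy; with 0.5 kcal/mol of margin on 0.6 kcal/mol, eight cases of ten share the sign of the shift, while its size runs from -0.9 kcal/mol to -0.1 kcal/mol.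

With this step's own numbers the rule reads 4.2 kcal/mol less 0.6 kcal/mol, or 3.6 kcal/mol; the calculation in the SMD model of acetonitrile gives 3.7 kcal/mol; the gap, 0.1 kcal/mol, lies inside the margin; had nothing been taken off, 0.5 kcal/mol would lie between the two.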